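`[F:1][C:4][F:2].CC(C)(C)OC(C)(C)[C:9]#[CH:3]`

Notes for later on this one. C4 is the carbene carbon: it carries F1 and F2 and no other atom. On the alkyne, C3 is the terminal carbon and bears a hydrogen, and C9 is the inner carbon. Right next to C9 sits a saturated carbon with two methyl groups and an oxygen, and that oxygen leads on to a tert-butyl group. So C3 and C9 differ in what they carry: a hydrogen on one, a carbon with three other substituents on the other.

Written out, the step is `[F:1][C:4][F:2].CC(C)(C)OC(C)(C)[C:9]#[CH:3]>>CC(C)(C)OC(C)(C)[C:9]1=[CH:3][C@@:4]1([F:1])[F:2]`. As drawn, from left to right, this step is an addition of a singlet carbene to an alkyne (a cyclopropene forms).

Reading the two sides against each other, C4 ends up bonded to both C3 and C9. Two bonds form, C4-C3 and C4-C9, and no bond is drawn as breaking. C3-C9 is drawn triple on the left and double on the right. F1 and F2 stay on C4 on both sides, and the oxygen and its two carbon neighbours are drawn unchanged. The molecule on the right holds a three-membered ring, with the double bond inside it and both fluorines on the remaining ring corner.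

What the drawings leave open is the energy and the distances along the way, and for those I need the calculation. Two conventions to keep straight: unless something else is named, an energy here is an electronic energy at B3LYP-D3(BJ)/def2-SVP in the gas phase, and a barrier is counted from the complex of the two partners. Also, the charges are IAO charges and the bond orders are of Wiberg's kind, in the IAO basis.

Look at C4 and its distances to C3 and C9. 2% into the stretch of the path in which the bonds change, the electronic energy at B3LYP-D3(BJ)/def2-SVP in the gas phase stands at 3.6 kcal/mol above the complex of the two partners; C4-C3 is 2.88 Å long (bond order 0.07), C4-C9 is 2.55 Å long (0.07). The path runs in two stages through a single transition state, with no minimum between them.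

Where does the transition state lie? The transition state lies at 35% of the stretch of the path in which the bonds change. Judged by how far the bond changes have come at the transition state, 35% on average (under 40% early, over 60% late), the transition state is early; the per cent of the stretch says where it lies on the way, which is another measure.

How high is the climb to that point? The calculation finds an 8.6 kcal/mol barrier in electronic energy above the complex of the two partners at B3LYP-D3(BJ)/def2-SVP in the gas phase. Next to it, the calculation gives a 14.0 kcal/mol barrier in electronic energy above the complex of the two partners at ωB97M-V/def2-TZVP//B3LYP-D3(BJ)/def2-SVP in the gas phase.

Now back to C4-C3 and C4-C9. 73% into the stretch of the path in which the bonds change, the electronic energy at B3LYP-D3(BJ)/def2-SVP in the gas phase stands at 7.4 kcal/mol below the complex of the two partners; C4-C3 is 2.12 Å long (bond order 0.64), C4-C9 is 1.44 Å long (1.07). The point at 73% of that stretch is not the path's end: its energy stands 45.4 kcal/mol above the minimum at the product end of the path. The calculation has a reaction energy in electronic energy between the minima at the two ends of the path at B3LYP-D3(BJ)/def2-SVP in the gas phase that comes to -52.8 kcal/mol.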